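In the reaction `CC(C)/[N:1]=[CH:5]/[N:3](C)[C:7](C)=O>>CC(C)[N:1]([C:7](C)=O)/[CH:5]=[N:3]/C`, C7-N1 forms and C7-N3 breaks. As drawn, from left to right, this step is a 1,3-shift of an acyl group between the two nitrogens of an amidine. The reactant is an amidine whose core runs N1, C5, N3. N1 carries an isopropyl group and is joined by a double bond to C5. C5 bears one hydrogen and a single bond to N3. N3 has three neighbours: C5, a methyl group and C7, the carbonyl carbon of an acetyl group, which carries its own methyl group and the carbonyl oxygen. C7 passes from N3 to N1. N3-C5 rises to a double bond, and C5-N1 drops to a single bond. The product is an isomer of the reactant, an amidine with three neighbours at N1, namely the isopropyl group, C5 and C7, and two at N3, namely C5 and the methyl group. Neither molecule carries a formal charge. The geometries are those optimised in the gas phase, and a solvent model enters by single-point energies on them; every barrier is taken from the reactant at its lowest located minimum; barriers are told in electronic energy, at B3LYP-D3(BJ)/def2-SVP. For this step a barrier of 40.9 kcal/mol in the gas phase stands beside one of 38.8 kcal/mol in a conductor-like polarizable continuum model of acetonitrile: the change of medium shifts the barrier by -2.1 kcal/mol. Taking the 86 counted steps of the class together, the median of the shifts is -2.1 kcal/mol, and -3.8 kcal/mol to -0.8 kcal/mol is the span of eight in ten; this step is one of the counted; it lies within that span. With a further step of the class in view, its barrier in the gas phase less 2.1 kcal/mol stands for the one in the conductor-like model of acetonitrile, in most cases within 1.7 kcal/mol, the farthest that the span runs from its median; no error of a continuum model is in that margin, only the spread of the shift; more than half of the median shift is margin here (1.7 kcal/mol of 2.1 kcal/mol): the direction carries to a further step, the size much less so. For the step at hand, 40.9 kcal/mol less 2.1 kcal/mol gives 38.8 kcal/mol, the very value computed in the conductor-like model of acetonitrile, to the tenth; the barrier in the gas phase, left as it is, lies 2.1 kcal/mol from the value computed in the conductor-like model of acetonitrile.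

How often such an estimate holds was counted on some computed cases of the class; for further cases it may hold less often.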